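A carbonyl group and a diazo group sit side by side in the reactant, and a methylene carbon sits on the carbonyl carbon: `O=[C:7]([CH:2]=[N+:8]=[N-:5])[CH2:6]Cc1ccc(C(F)(F)F)cc1>>[N:5]#[N:8].O=[C:7]=[CH:2][CH2:6]Cc1ccc(C(F)(F)F)cc1`. The step drawn here, read from left to right, is a Wolff rearrangement.

The reactant, `O=[C:7]([CH:2]=[N+:8]=[N-:5])[CH2:6]Cc1ccc(C(F)(F)F)cc1`, is a diazo ketone. Its carbonyl carbon C7 bears the oxygen and two carbon neighbours, C2 and C6. C2 bears one hydrogen and the diazo unit, attached through N8. As drawn, N8 carries the formal positive charge and the terminal N5 the formal negative charge. C6 is a methylene carbon. Beyond it stands a second methylene group, which is attached to a benzene ring, and a trifluoromethyl group stands para to this chain on the ring. The bonds of the ring and of the trifluoromethyl group stay as drawn on both sides of the reaction.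

Three bonds are made or broken in this step. C2-N8 breaks, and N5 and N8 leave as a separate molecule, `[N:5]#[N:8]`, in which N8-N5 is a triple bond. C6-C7 breaks and C6-C2 forms, so the carbon partner of C6 changes from C7 to C2. C7-C2 rises to a double bond. The organic product, `O=[C:7]=[CH:2][CH2:6]Cc1ccc(C(F)(F)F)cc1`, is a ketene: C7 now bears the oxygen and C2, each by a double bond, and C2 bears its hydrogen and C6.

Electronic energies in the gas phase, barriers from the reactant at its lowest located minimum; both levels on geometries from B3LYP-D3(BJ)/def2-SVP. From B3LYP/def2-SVP to B3LYP-D3(BJ)/def2-SVP this step's barrier goes from 44.4 kcal/mol to 43.6 kcal/mol: by -0.8 kcal/mol. Among the 97 steps of its class computed alike the median move is 0.0 kcal/mol; between -0.7 kcal/mol and +0.8 kcal/mol lie eight of ten: this step lies under the lower end of that span. Between B3LYP/def2-SVP and B3LYP-D3(BJ)/def2-SVP the class's median move is small, 0.0 kcal/mol: on a next step of this class computed alike it is the allowance that counts: 0.8 kcal/mol around the barrier at B3LYP/def2-SVP with the median added, as in eight of ten or more of these steps. For this step too the sum came within the allowance: 44.4 kcal/mol, 0.8 kcal/mol from its barrier at B3LYP-D3(BJ)/def2-SVP. This step's barrier is better taken from ωB97M-V/def2-TZVP, which on the same geometries gives 33.1 kcal/mol.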